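`C1C[C:2](=[CH2:7])[C:8](=[CH2:1])C1.CC[CH:5]=[S:3]`

Two methylene groups, C7 and C1, sit on the neighbouring ring carbons C2 and C8 of the left-hand partner in `C1C[C:2](=[CH2:7])[C:8](=[CH2:1])C1.CC[CH:5]=[S:3]>>CC[C@@H:5]1[CH2:7][C:2]2=[C:8](CCC2)[CH2:1][S:3]1`, and an ethyl group and one hydrogen sit on the thiocarbonyl carbon C5 of the right-hand partner. The step drawn here, read from left to right, is a hetero-Diels-Alder reaction of a diene with a thiocarbonyl compound. The left-hand reactant is a cyclopentane ring with two exocyclic methylene groups on adjacent ring carbons, its two carbon-carbon double bonds joined through the ring bond between their inner carbons. The right-hand reactant is propanethial, a three-carbon chain ending in a thiocarbonyl group. The product is a single molecule: a six-membered sulfur-containing ring fused to the five-membered carbocycle along a shared carbon-carbon double bond. Two bonds are new on the product side: C7-C5 forms between one methylene end and the thiocarbonyl carbon, and C1-S3 forms between the other methylene end and sulfur. No connection between atoms is gone. C5-S3 drops to a single bond, C7-C2 drops to a single bond, and C8-C1 drops to a single bond. C2-C8, drawn single in the diene, rises to a double bond. C5 is a stereocentre in the product, drawn with one configuration. Reaction energies are differences between the separate, relaxed molecules of the two sides; both levels are run on one set of geometries, from B3LYP-D3(BJ)/def2-SVP; electronic energies in the gas phase are used throughout. This step's reaction energy is -45.7 kcal/mol at B3LYP-D3(BJ)/def2-SVP and -40.4 kcal/mol at B3LYP-D3(BJ)/def2-TZVP; that is a shift of +5.3 kcal/mol. In this class, with 160 steps counted, the shift has its median at +5.4 kcal/mol; +4.4 kcal/mol to +6.3 kcal/mol holds eight of ten; this step is among those counted and lies inside that span. On a further step of the class, the class's rule gives that step's reaction energy at B3LYP-D3(BJ)/def2-TZVP as the one at B3LYP-D3(BJ)/def2-SVP plus 5.4 kcal/mol, with a margin of 1.0 kcal/mol, as far as that span reaches from the median; it is the shift's spread that the margin measures: how near either level comes to the true value is another matter. Applied to this step, the rule turns -45.7 kcal/mol into -40.3 kcal/mol (plus 5.4 kcal/mol); the calculation at B3LYP-D3(BJ)/def2-TZVP has -40.4 kcal/mol; the difference, 0.1 kcal/mol, is inside the margin; if the 5.4 kcal/mol is left out, the gap comes to 5.3 kcal/mol.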